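The reactant `C[C:9]1=[N:4][CH:2](C)[C:7]1=O` is a ring of four atoms: C9, N4, C2 and C7. C9 carries a methyl group and is drawn with a double bond to N4. C2 carries a methyl group and one hydrogen and sits between N4 and C7. C7 is the carbonyl carbon, with its oxygen outside the ring. The product `C/C=N\C(C)=C=O` is an open chain. In the labelled reaction `C[C:9]1=[N:4][CH:2](C)[C:7]1=O>>C[C:9](/[N:4]=[CH:2]\C)=[C:7]=O` the only ring bond that is lost is the single bond between the methyl-bearing carbon and the carbonyl carbon: C2-C7 breaks. No new bond is made. The remaining three ring bonds are redrawn: C9-C7 rises to a double bond, so that C7 stands between two double bonds. C9-N4 drops to a single bond. C2-N4 rises to a double bond. The reacting atoms are those of the ring itself.

From the structures one would expect a ring opening in a single motion. The forecaster reasoned that only one single bond has to go and none has to be made, so that the path should show no hidden intermediate. The forecaster thought that the opening of the small ring should release some energy, and it reasoned that this would keep the transition state from lying near the product end. The forecaster argued that the bond to be cut is a full carbon-carbon bond with no heteroatom to weaken it, and that the new double-bond character at C7 would appear only as this bond stretches. The forecaster concluded that the transition state should be central. For the barrier, the forecaster assumed that the carbonyl group would ease the opening and that the lone pair on nitrogen would give no help.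

Two conventions come next. For the energies, energies are given in electronic energy at B3LYP-D3(BJ)/def2-SVP in the gas phase, unless something else is named, and a barrier is counted from the minimum at the reactant end of the path. For the bonds, the bond orders are of Wiberg's kind, in the IAO basis and the charges are IAO charges.

The quantity to watch along the path is the distance between C2 and C7, the two atoms that part. In the calculation, at 25% of the stretch of the path in which the bonds change the electronic energy at B3LYP-D3(BJ)/def2-SVP in the gas phase is 17.8 kcal/mol above the minimum at the reactant end of the path, with C2-C7 at 1.84 Å (bond order 0.76). The next thing to look for is the top of the profile. The calculation locates it: the transition state comes at 66% of the stretch of the path in which the bonds change. The climb to this point is a barrier in electronic energy above the minimum at the reactant end of the path at B3LYP-D3(BJ)/def2-SVP in the gas phase that comes to 35.0 kcal/mol. On the same geometries the calculation also gives a barrier in electronic energy above the minimum at the reactant end of the path at ωB97M-V/def2-TZVP//B3LYP-D3(BJ)/def2-SVP in the gas phase that comes to 40.6 kcal/mol. On the height of the barrier: the blind forecast of 28.0 kcal/mol for the barrier in electronic energy above the minimum at the reactant end of the path at B3LYP-D3(BJ)/def2-SVP in the gas phase came out 7.0 kcal/mol too low. On the position of the saddle point: the blind forecast that the transition state would be central does not hold: judged by how far the bond changes have come, the transition state is late.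

Beyond the top, the same two atoms are followed toward the open chain. Close to the product end of the stretch, at 95% of the stretch of the path in which the bonds change the electronic energy at B3LYP-D3(BJ)/def2-SVP in the gas phase is 26.0 kcal/mol above the minimum at the reactant end of the path, with C2-C7 at 2.44 Å (bond order 0.13). On the shape of the path: the blind forecast that the path would run in one stage holds: the path has a single stage.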